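How far along its path does the saddle point lie when this silyl azide adds to this alkene, and is that usual for reactions of its kind?

Look at the groups on the reacting atoms in the reaction as drawn: `C[Si](C)(C)[N:6]=[N+:2]=[N-:3].C[C:9](C)=[CH2:8]>>C[Si](C)(C)[N:6]1[N:2]=[N:3][C:9](C)(C)[CH2:8]1`. The azide `C[Si](C)(C)[N:6]=[N+:2]=[N-:3]` is a chain of three nitrogens, N6, N2 and N3. Its end atom N6 carries a trimethylsilyl group, a silicon atom with three methyl groups on it, and that group is the only substituent on the chain. The other end, N3, carries no group at all. The centre, N2, bears the formal positive charge, and N3 bears the formal negative one. The alkene `[CH2:8]=[C:9](C)C` has two unlike ends. C8 is a methylene end, with two hydrogens and no carbon group. C9 carries two methyl groups and no hydrogen. So each molecule has one end with groups on it and one end without.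

As drawn, from left to right, this step is a 1,3-dipolar cycloaddition of an azide to an alkene.

Now take the bonds between the labelled atoms. Two new bonds form: N6-C8 and N3-C9. Each joins an end of the azide to an end of the alkene. The pairing as drawn puts the silylated N6 on the methylene end C8, and the bare N3 on C9, the carbon with the two methyl groups. N6-N2 drops to a single bond, and C8-C9 drops to a single bond. N2-N3 is drawn as a double bond on both sides of the arrow. No bond is lost outright: the silicon stays on N6, and both methyl groups stay on C9.

The product `C[C:9]1(C)[CH2:8][N:6]([Si](C)(C)C)[N:2]=[N:3]1` is drawn with no formal charges. Its ring has five atoms, N6, N2, N3, C9 and C8. In that ring the trimethylsilyl group sits on N6, the two methyl groups sit on C9, C8 is a methylene between N6 and C9, and N2 and N3 carry no substituent.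

At the saddle point the reacting atoms form a ring of five atoms. What remains to ask is how far N6-C8 and N3-C9 have come at that point, and where this step stands among the others of its class.

At B3LYP-D3(BJ)/def2-SVP in the gas phase: electronic energies, counted from the complex of the two partners; a bond's progress is the share made of its change in Wiberg bond order between the path's two ends. The barrier comes to 25.3 kcal/mol, the reaction energy to -14.6 kcal/mol. At the saddle point N6-C8 measures 2.12 Å (bond order 0.37) and N3-C9 measures 2.13 Å (bond order 0.36). There the two forming bonds have come 37% of their way on the mean; in its class, 434 steps computed alike, the median is 35% and eight of ten lie between 26% and 39%: this step lies inside that span. Cut in two at their median reaction energy, -21.0 kcal/mol, these steps part so: the more downhill half has its saddle points at a median of 34%, the other half at 37%: in this class the bonds have come less far at the saddle points of the more downhill steps; this step is of the less downhill half. Three classes computed alike, in the order of their median reaction energies, each with that median and with the median of how far the bonds have come at its saddle points: a Curtius rearrangement, 165 steps: -47.7 kcal/mol, 35%; this step's class, 434 steps: -21.0 kcal/mol, 35%; a 1,5-electrocyclisation of a vinyldiazo compound to a 3H-pyrazole, 58 steps: -2.4 kcal/mol, 41%. A next step of this step's class has 9 points to allow for around the class's median: eight of ten or more of its steps keep within that; less far the more downhill that next step is. At the more reliable ωB97M-V/def2-TZVP the median reaction energy for the Curtius rearrangement would be about -56 kcal/mol in place of -47.7 kcal/mol. At ωB97M-V/def2-TZVP the median reaction energy for the 1,5-electrocyclisation of a vinyldiazo compound to a 3H-pyrazole would be about -9 kcal/mol in place of -2.4 kcal/mol.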